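`C/[N:4]=[C:1](\c1ccc(-c2cccc(Cl)c2)cc1)[N:8]=[N+:9]=[N-:7]`

A: Look at C1. It carries an aryl ring that itself bears a chlorinated aryl ring, a double bond to N4, and N8, which starts the azide chain N8, N9, N7. N4 bears a methyl group.

B: And the step as drawn?

A: Here it is: `C/[N:4]=[C:1](\c1ccc(-c2cccc(Cl)c2)cc1)[N:8]=[N+:9]=[N-:7]>>C[n:4]1[c:1](-c2ccc(-c3cccc(Cl)c3)cc2)[n:8][n:9][n:7]1`. N4-N7 is the new bond, N4-C1 and N8-N9 drop to single bonds and C1-N8 rises to a double bond. The drawn product holds a five-membered ring of four nitrogens and one carbon.

A: The step drawn here, read from left to right, is an azide-tetrazole ring closure.

B: What should the closure cost?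

A: The forecaster reasoned that bending the azide to bring N7 toward N4 would be the main cost. It expected the partial loss of azide delocalization to add to that. It thought the aryl group on C1 could ease the redistribution of charge somewhat. It judged the chlorinated ring too distant to matter.

B: And the driving force?

A: The forecaster reasoned that the new nitrogen-nitrogen bond and the aromatic ring should outweigh the lost azide and imine. It thought the azide's own stability should temper that gain.

B: Then let us settle the terms.

A: The level is ωB97M-V/def2-TZVP//B3LYP-D3(BJ)/def2-SVP in the gas phase and the energies are given in electronic energy, unless something else is named; a barrier is counted from the reactant at its lowest located minimum. The saddle point stands at a barrier of 13.8 kcal/mol in electronic energy above the reactant at its lowest located minimum at ωB97M-V/def2-TZVP//B3LYP-D3(BJ)/def2-SVP in the gas phase. The blind forecast of 20.0 kcal/mol for the barrier in electronic energy above the reactant at its lowest located minimum at ωB97M-V/def2-TZVP//B3LYP-D3(BJ)/def2-SVP in the gas phase lies 6.2 kcal/mol over the calculated value.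

B: Now go through the kinds of energy.

A: With the vibrations' zero point included, the calculation has a barrier of 13.4 kcal/mol in electronic energy with zero-point energy above the reactant at its lowest located minimum at ωB97M-V/def2-TZVP//B3LYP-D3(BJ)/def2-SVP in the gas phase. Enthalpy comes in with a barrier of 12.9 kcal/mol in enthalpy above the reactant at its lowest located minimum at ωB97M-V/def2-TZVP//B3LYP-D3(BJ)/def2-SVP in the gas phase. Free energy appears as a barrier of 14.1 kcal/mol in free energy (harmonic, 1 atm) above the reactant at its lowest located minimum at ωB97M-V/def2-TZVP//B3LYP-D3(BJ)/def2-SVP in the gas phase. The standard state can be changed, and that version reads as a barrier of 14.1 kcal/mol in free energy (harmonic, 1 M) above the reactant at its lowest located minimum at ωB97M-V/def2-TZVP//B3LYP-D3(BJ)/def2-SVP in the gas phase.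

B: What does the treatment after Grimme do?

A: It gives each vibration an entropy between that of a harmonic oscillator and that of a free rotor, the softer vibration standing closer to the rotor, while zero-point energy and enthalpy stay harmonic. Treated so, the step has a barrier of 14.0 kcal/mol in free energy (low modes after Grimme, 1 atm) above the reactant at its lowest located minimum at ωB97M-V/def2-TZVP//B3LYP-D3(BJ)/def2-SVP in the gas phase. With the other standard state, the step has a barrier of 14.0 kcal/mol in free energy (low modes after Grimme, 1 M) above the reactant at its lowest located minimum at ωB97M-V/def2-TZVP//B3LYP-D3(BJ)/def2-SVP in the gas phase.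

B: And other functionals on the same geometries?

A: With the saddle point and the minima on both sides kept as optimised at B3LYP-D3(BJ)/def2-SVP, the barrier in electronic energy above the reactant at its lowest located minimum in the gas phase comes to 13.0 kcal/mol at B3LYP-D3(BJ)/def2-SVP, 13.8 kcal/mol at PBE0-D3(BJ)/def2-TZVP, 15.1 kcal/mol at ωB97X-D/def2-TZVP and 13.8 kcal/mol at ωB97M-V/def2-TZVP. For the first comparison, set against B3LYP-D3(BJ)/def2-SVP, PBE0-D3(BJ)/def2-TZVP//B3LYP-D3(BJ)/def2-SVP moves the barrier, counted from the reactant at its lowest located minimum, by 0.8 kcal/mol, which counts as about the same, both in electronic energy in the gas phase. For the second, set against B3LYP-D3(BJ)/def2-SVP, ωB97X-D/def2-TZVP//B3LYP-D3(BJ)/def2-SVP raises the barrier, counted from the reactant at its lowest located minimum, by 2.1 kcal/mol, both in electronic energy in the gas phase.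

B: What do the continuum models do?

A: Take the conductor-like model of the polar medium: going from the gas phase to a conductor-like polarizable continuum model of acetonitrile at B3LYP-D3(BJ)/def2-SVP, in electronic energy, moves the barrier, counted from the reactant at its lowest located minimum, by 0.6 kcal/mol, which counts as about the same. For its partner model, going from the gas phase to the SMD (solvation model based on density) continuum model of acetonitrile at B3LYP-D3(BJ)/def2-SVP, in electronic energy, lowers the barrier, counted from the reactant at its lowest located minimum, by 1.3 kcal/mol.

B: And the other medium?

A: Going from the gas phase to a conductor-like polarizable continuum model of toluene at B3LYP-D3(BJ)/def2-SVP, in electronic energy, moves the barrier, counted from the reactant at its lowest located minimum, by 0.3 kcal/mol, which counts as about the same. Beside that, going from the gas phase to the SMD (solvation model based on density) continuum model of toluene at B3LYP-D3(BJ)/def2-SVP, in electronic energy, moves the barrier, counted from the reactant at its lowest located minimum, by 0.9 kcal/mol, which counts as about the same.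

B: Where does the step lead?

A: The geometry's own level gives a reaction energy in electronic energy between the minima at the two ends of the path at B3LYP-D3(BJ)/def2-SVP in the gas phase that comes to -18.1 kcal/mol. The path has a reaction energy in electronic energy between the minima at the two ends of the path at ωB97M-V/def2-TZVP//B3LYP-D3(BJ)/def2-SVP in the gas phase that comes to -23.4 kcal/mol. The molecules give a reaction energy in electronic energy between the separate, relaxed molecules of the two sides at ωB97M-V/def2-TZVP//B3LYP-D3(BJ)/def2-SVP in the gas phase that comes to -23.5 kcal/mol. The blind forecast of -15.0 kcal/mol for the reaction energy in electronic energy between the separate, relaxed molecules of the two sides at ωB97M-V/def2-TZVP//B3LYP-D3(BJ)/def2-SVP in the gas phase lies 8.5 kcal/mol over the calculated value.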